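Let us put the reactant on the board, `C#[C:7][C:6](C)(C[OH:4])[CH:5]=[O:3]`, and read what sits where. C6 is a quaternary carbon. It carries a methyl group, the ethynyl group through C7, the aldehyde carbon C5 with its oxygen O3, and a methylene group that bears the hydroxyl oxygen O4 with H4. Next to it we draw the product, `C#[C:7][CH:5]([OH:3])[C:6]1(C)C[O:4]1`. Now C7 sits on C5, O3 carries the former H4, and O4 closes a three-membered ring with C6 and the methylene carbon.

We can list the bookkeeping from the two drawings. C5-C7 forms and C6-C7 breaks, so the ethynyl group moves from one carbon to its neighbour. C6-O4 forms and gives the epoxide. O4-H4 breaks and O3-H4 forms, so the hydrogen passes from one oxygen to the other. C5-O3 drops to a single bond. At the transition state the reacting atoms form a ring of six atoms.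

What is open? Does the shift of the ethynyl group go along with the hydrogen transfer and the ring closure, or do they come one after the other? Where on the path does the transition state lie? How high is the barrier?

Two conventions go on the board: by bond order is meant the Wiberg bond order in the IAO basis, by charge the IAO charge. And for the energies, the level is B3LYP-D3(BJ)/def2-SVP in the gas phase and the energies are given in electronic energy, unless something else is named; a barrier is counted from the minimum at the reactant end of the path.

We walk along the path and stop in the middle of it, looking at where C7 stands between its two carbons and where H4 stands between its two oxygens: at 50% of the stretch of the path in which the bonds change the electronic energy at B3LYP-D3(BJ)/def2-SVP in the gas phase is 68.9 kcal/mol above the minimum at the reactant end of the path, with C5-C7 at 1.56 Å (bond order 0.81), C6-O4 at 2.14 Å (0.19), O3-H4 at 1.58 Å (0.19), C6-C7 at 2.02 Å (0.29), O4-H4 at 1.03 Å (0.67).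

As for the saddle point, the transition state comes at 55% of the stretch of the path in which the bonds change. For the height of the climb, the calculation gives a barrier in electronic energy above the minimum at the reactant end of the path at B3LYP-D3(BJ)/def2-SVP in the gas phase that comes to 69.3 kcal/mol. A single point on the same geometry has a barrier in electronic energy above the minimum at the reactant end of the path at ωB97M-V/def2-TZVP//B3LYP-D3(BJ)/def2-SVP in the gas phase that comes to 71.3 kcal/mol.

Now the sequence. For the migrating group against the epoxide closure, along the path C6-O4 lags behind C5-C7. For the old carbon-carbon bond against the hydrogen, along the path C6-C7 changes before O4-H4. For the two bonds to hydrogen, along the path O3-H4 and O4-H4 change together. And as to the overall shape, the path runs in one stage.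

What remains is the product end. There we look at the distance across the new three-membered ring, and at what is left between H4 and its former oxygen: at 99% of the stretch of the path in which the bonds change the electronic energy at B3LYP-D3(BJ)/def2-SVP in the gas phase is 33.7 kcal/mol above the minimum at the reactant end of the path, with C5-C7 at 1.48 Å (bond order 1.01), C6-O4 at 1.60 Å (0.83), O3-H4 at 0.98 Å (0.77), C6-C7 at 2.36 Å (0.02), O4-H4 at 1.73 Å (0.10).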